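`COC(=O)C[N+:1](=[CH2:5])[O-:7].FC(F)(F)C(F)(F)[CH:8]=[CH2:4]`

Both reactions share one partner, the dipole `COC(=O)C[N+:1](=[CH2:5])[O-:7]`, with the ester side chain on N1, and both join it to an alkene whose C8 carries the one group that varies. The pentafluoroethyl member is drawn as `COC(=O)C[N+:1](=[CH2:5])[O-:7].FC(F)(F)C(F)(F)[CH:8]=[CH2:4]>>COC(=O)C[N:1]1[CH2:5][CH2:4][C@@H:8](C(F)(F)C(F)(F)F)[O:7]1`. The cyclopropyl member is drawn as `COC(=O)C[N+:1](=[CH2:5])[O-:7].C1CC1[CH:8]=[CH2:4]>>COC(=O)C[N:1]1[CH2:5][CH2:4][C@@H:8](C2CC2)[O:7]1`. In each reaction, C5-C4 and O7-C8 form, C5-N1 drops to a single bond, and C4-C8 drops to a single bond. The product holds a five-membered ring of N1, C5, C4, C8 and O7.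

The variation leaves the dipole untouched. The group stands directly on C8, an atom that gains a bond to O7, and C8 is bonded to C4, the atom that gains a bond to C5. What does exchanging the cyclopropyl group for the pentafluoroethyl group do to the barrier? Does the exchange show at O7-C8, at the carbon that carries the group? Does it reach C5-C4, one atom away?

Unless the sentence names something else, read every energy as electronic energy at ωB97M-V/def2-TZVP on geometries from B3LYP-D3(BJ)/def2-SVP in the gas phase and every barrier as measured from the separated molecules. In the calculation, going from the cyclopropyl member to the pentafluoroethyl member lowers the barrier in electronic energy above the separated molecules at ωB97M-V/def2-TZVP//B3LYP-D3(BJ)/def2-SVP in the gas phase by 2.6 kcal/mol, from 12.1 kcal/mol to 9.5 kcal/mol.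

Now the two saddle points. Both transition states are endo, with the reacting atoms in a ring of five atoms. Bond orders are Wiberg bond orders in the IAO basis, at B3LYP-D3(BJ)/def2-SVP. As for the position along the path, the transition state is early in both members.

Start with O7-C8, the new bond at the atom that carries the group: how long is it at each transition state? In the optimised structures, O7-C8 at the transition state of the pentafluoroethyl member, 2.16 Å, is shorter than that bond at the transition state of the cyclopropyl member, 2.23 Å. And what of C5-C4, one atom away from the group? The pentafluoroethyl member shows 2.14 Å for C5-C4 and 2.16 Å for O7-C8 at the transition state of the pentafluoroethyl member. The cyclopropyl member shows 2.13 Å for C5-C4 and 2.23 Å for O7-C8 at the transition state of the cyclopropyl member. Set side by side, the two members are about the same in the C5-C4 distance, the share of its change in bond order that C5-C4 has made and the share of its change in bond order that O7-C8 has made, all at the transition state.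

Where does the step end? As computed, the reaction energy in electronic energy between the separate, relaxed molecules of the two sides at ωB97M-V/def2-TZVP//B3LYP-D3(BJ)/def2-SVP in the gas phase for the cyclopropyl member, -38.1 kcal/mol, and that for the pentafluoroethyl member, -37.4 kcal/mol, are about the same.

A second pair of barriers comes from the geometry calculation itself: the barrier in electronic energy above the separated molecules at B3LYP-D3(BJ)/def2-SVP in the gas phase for the cyclopropyl member, 5.3 kcal/mol, is higher than that for the pentafluoroethyl member, 1.3 kcal/mol.

Does the barrier go along with the O7-C8 distance at the transition state?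

In this pair the lower barrier in electronic energy above the separated molecules at ωB97M-V/def2-TZVP//B3LYP-D3(BJ)/def2-SVP in the gas phase goes with the shorter O7-C8 distance at the transition state.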